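`FC(F)(F)c1cccc(-[c:8]2[n:10][n:4][cH:1][n:6][n:3]2)c1.C[C:9]#[CH:7]>>C[C:9]1=[CH:7][C@:8]2(c3cccc(C(F)(F)F)c3)[N:10]=[N:4][C@H:1]1[N:6]=[N:3]2`

`Br[c:8]1[n:10][n:4][cH:1][n:6][n:3]1.C[C:9]#[CH:7]>>C[C:9]1=[CH:7][C@:8]2(Br)[N:10]=[N:4][C@H:1]1[N:6]=[N:3]2`

Taken from left to right as drawn, each of the two reactions is a Diels-Alder reaction of an azine with an alkyne.

One swap separates the two reactions: the group on C8 is a 3-(trifluoromethyl)phenyl ring in the 3-(trifluoromethyl)phenyl member and a bromine atom in the bromo member. Left-hand side, each member: two molecules. One is the six-membered azine ring, running C8, N10, N4, C1, N6, N3 and back to C8, with a hydrogen on C1, across the ring from C8. The other is the alkyne, a triple bond C7-C9 with a hydrogen on C7 and a methyl group on C9. Right-hand side, each member: one bicyclic molecule. New there, in both members: two bonds, C8-C7 and C1-C9. No connection between two atoms is gone. C7-C9 is a double bond on the right. C8-N10, C8-N3, N4-C1 and N6-C1 each drop to a single bond, and N10-N4 and N3-N6 each rise to a double bond. C8 and C1 are now bridgeheads, joined by three two-atom bridges: N10-N4, N3-N6 and C7-C9. The changed group sits on C8 on both sides, directly on an atom whose bonds change. In the bromo member the bromine itself is bound to C8. In the 3-(trifluoromethyl)phenyl member a ring carbon of the phenyl is bound to C8, and the trifluoromethyl group stands further off, on the meta carbon of that ring.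

Lower means further towards the negative; at 1.0 kcal/mol or less apart, two reaction energies are too close to call; what is compared throughout is the electronic reaction energy at B3LYP-D3(BJ)/def2-SVP; reactants and products keep their gas-phase structures, and the solvent model is applied to these in a single-point calculation; either member's reaction energy is a difference between the separate, relaxed molecules of the two sides: right-hand side less left-hand side.

Taken in the gas phase, the reaction energy is -35.1 kcal/mol in the 3-(trifluoromethyl)phenyl member's case and -39.5 kcal/mol in the bromo member's: the bromo member is lower in reaction energy by 4.4 kcal/mol.

The 3-(trifluoromethyl)phenyl member's reaction energy in a conductor-like polarizable continuum model of acetonitrile amounts to -32.4 kcal/mol, the bromo member's to -36.7 kcal/mol; the two differ by 4.3 kcal/mol, with the bromo member the lower.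

On paper, the bromo member's reaction forwards and the 3-(trifluoromethyl)phenyl member's backwards add up to an exchange, whose energy is the bromo member's reaction energy less the 3-(trifluoromethyl)phenyl member's.

The step from the gas phase to the conductor-like model of acetonitrile changes the reaction energy of the 3-(trifluoromethyl)phenyl member by +2.7 kcal/mol and that of the bromo member by +2.8 kcal/mol; that takes the difference from -4.4 kcal/mol to -4.3 kcal/mol: a change of 0.1 kcal/mol.

For this class the count runs over 100 pairs, which draw on 84 reactions: a pair's difference changes by a median of 0.4 kcal/mol, against 3.2 kcal/mol for a reaction energy alone, both as sizes; in eight pairs out of ten the change is 0.7 kcal/mol or less; a lower member can be named in the gas phase in 82 pairs: in the conductor-like model of acetonitrile the same member is lower in 74, the other in none, and the call is too close in 8; this pair is one of the pairs counted for the class.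

For one more pair from the class, take the difference in the conductor-like model of acetonitrile to be its value in the gas phase: within 0.7 kcal/mol of that value eight times out of ten; in 74 of the 82 ranked pairs the lower member stays the same; a difference changes by 0.4 kcal/mol in the median, a reaction energy on its own shifts by 3.2 kcal/mol: at least twice as much; what is measured is the change of medium, not the error of the continuum model.

This pair: a change of 0.1 kcal/mol in the difference, within the 0.7 kcal/mol that covers eight pairs in ten; and the bromo member keeps the lower reaction energy from the gas phase to the conductor-like model of acetonitrile.

How often such an estimate holds was counted on some computed cases of the class; for further cases it may hold less often.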